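`[cH:10]1[cH:8][n:7][n:2][cH:5][n:3]1.C[C:4](C)=[CH2:6]>>C[C:4]1(C)[C@H:8]2[CH:10]=[N:3][C@H:5]([N:2]=[N:7]2)[CH2:6]1`

`[cH:10]1[cH:8][n:7][n:2][cH:5][n:3]1.CC[C:4](C)=[CH2:6]>>CC[C@@:4]1(C)[C@H:8]2[CH:10]=[N:3][C@H:5]([N:2]=[N:7]2)[CH2:6]1`

The pair shown is made of two reactions of a single class: each time, from left to right as drawn, a Diels-Alder reaction of an azine with an alkene or allene.

Same in both: the left-hand side is a six-membered azine ring, its atoms going round as C10, C8, N7, N2, C5, N3, plus an alkene with a double bond between C4 and the methylene end C6. The right-hand side is one bicyclic molecule with bridgehead atoms C8 and C5, joined by three two-atom bridges: C4-C6, N7-N2 and C10-N3. In the methyl member and the ethyl member alike, two bonds form: C8-C4 and C5-C6. No pair of atoms bonded on the left-hand side comes apart. C4-C6 drops to a single bond. C8-N7, N2-C5, C10-C8 and C5-N3 drop to single bonds, and N7-N2 and C10-N3 each rise to a double bond. The one changed group is on C4: the methyl member has two methyl groups there, and in the ethyl member one of these is an ethyl group. On each side that group stands directly on an atom whose bonds change: the alkene carbon C4 on the left, the bridge carbon C4, bonded to C8, on the right.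

Lower means more negative or less positive, and a lower member is named only where the two differ by more than 1.0 kcal/mol; structures are not part of the comparison: reactants and products are those optimised at B3LYP-D3(BJ)/def2-SVP for both levels; for both members the reaction energy is taken between the separate, relaxed molecules of the two sides, right-hand side less left-hand side; the four reaction energies are electronic energies, computed for the gas phase.

The methyl member's reaction energy at B3LYP/def2-SVP amounts to -4.4 kcal/mol, the ethyl member's to -3.2 kcal/mol; the two differ by 1.2 kcal/mol, with the methyl member the lower.

Taken at B3LYP-D3(BJ)/def2-SVP, the reaction energy is -13.7 kcal/mol in the methyl member's case and -13.4 kcal/mol in the ethyl member's; the two differ by 0.3 kcal/mol: too close to call.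

The difference, the ethyl member's reaction energy less the methyl member's, is itself a reaction energy: that of a formal exchange, the ethyl member's reaction run forwards and the methyl member's run backwards.

Putting B3LYP-D3(BJ)/def2-SVP in place of B3LYP/def2-SVP shifts the methyl member's reaction energy by -9.3 kcal/mol and the ethyl member's by -10.2 kcal/mol; that takes the difference from +1.2 kcal/mol to +0.3 kcal/mol: a change of 0.9 kcal/mol.

Within the class (319 counted pairs from 277 reactions), 1.0 kcal/mol is the median size of a difference's change, 10.3 kcal/mol that of a reaction energy's shift; in eight pairs out of ten the change is 2.0 kcal/mol or less; 261 pairs can be ranked at B3LYP/def2-SVP, and at B3LYP-D3(BJ)/def2-SVP the ranking is unchanged in 209, reversed in 1 and lost, as too close, in 51; this pair was itself counted for the class.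

For one more pair from the class, no correction is applied: the difference at B3LYP/def2-SVP is taken over at B3LYP-D3(BJ)/def2-SVP, and eight times out of ten that misses by 2.0 kcal/mol or less; the lower member stays the lower in 209 of 261 pairs that can be ranked; a difference changes by 1.0 kcal/mol in the median, a reaction energy on its own shifts by 10.3 kcal/mol: at least twice as much; the 2.0 kcal/mol reflects how the differences scatter, not how accurate either level is.

Carried over unchanged, this pair's difference would be off by 0.9 kcal/mol, within the 2.0 kcal/mol allowed; the methyl member lies lower at B3LYP/def2-SVP, while at B3LYP-D3(BJ)/def2-SVP no lower member can be named.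

How often such an estimate holds was counted on some computed cases of the class; for further cases it may hold less often.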